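`C/[N:9]=[CH:2]/[CH:5]=[C:1](/C1CCC1)[O:4][C:6](C)=O`

An acetyl group on oxygen O4, a cyclobutyl ring on C1 and a methyl group on nitrogen N9 are the groups I see at the ends of this chain: `C/[N:9]=[CH:2]/[CH:5]=[C:1](/C1CCC1)[O:4][C:6](C)=O>>C[N:9](/[CH:2]=[CH:5]\[C:1](C1CCC1)=[O:4])[C:6](C)=O`. The step drawn here, read from left to right, is a 1,5-shift of an acyl group from oxygen to nitrogen. On the left stands an enol acetate. C1 is the enol carbon, double-bonded to C5, and it bears O4, the oxygen that holds the acetyl carbon C6. A single bond joins C5 to C2, and C2 is double-bonded to N9, an imine at the far end of the chain. On the right stands one molecule with a ketone at one end and an amide at the other. C1 is the ketone carbon, with O4 as its carbonyl oxygen, and N9 is the amide nitrogen, with the acetyl carbon C6 bonded to it. The new bond on the product side is N9-C6, and the bond that is gone is O4-C6. The drawing also changes along the chain between the two heteroatoms. C1-O4 rises to a double bond, and C5-C1 drops to a single bond. C2-C5 rises to a double bond, and N9-C2 drops to a single bond. Energies, geometries and harmonic frequencies alike come from B3LYP-D3(BJ)/def2-SVP, gas phase; throughout this class one molecule becomes another; each reaction energy is the difference between the reactant and the product, each at its lowest located minimum: what the product side has, less what the reactant side has. This step has an electronic reaction energy of -11.8 kcal/mol; with zero-point energy it stands at -10.6 kcal/mol: a correction of +1.2 kcal/mol. The correction is a change in zero-point energy, the energy that every vibration keeps even at absolute zero: no molecule is gained or lost here, so the correction reflects stiffer or softer vibrations, not more or fewer of them. For the 14,077 computed steps of whatever class in which one molecule becomes another, the largest with 26 non-hydrogen atoms, the correction has a median of 0.0 kcal/mol, and four in five lie between -0.9 kcal/mol and +1.8 kcal/mol; a step of an unknown class can go by its electronic reaction energy alone, give or take 1.8 kcal/mol. Within the class, over 156 counted steps, the correction has its median at +0.8 kcal/mol; +0.3 kcal/mol to +1.3 kcal/mol holds four of five; the step told here stands inside that range. To estimate the reaction energy with zero-point energy of a further step of this class, add 0.8 kcal/mol to its electronic reaction energy and allow 0.5 kcal/mol, as far as that range reaches from the median; the two margins come from how far the corrections scatter; the error of the level itself is in neither. On this step the coarser rule adds nothing: -11.8 kcal/mol against -10.6 kcal/mol computed, 1.2 kcal/mol apart, inside the coarser rule's margin of 1.8 kcal/mol. The class's rule yields -11.8 kcal/mol plus 0.8 kcal/mol, that is -11.0 kcal/mol, and leaves 0.4 kcal/mol to the computed -10.6 kcal/mol: inside the class's margin of 0.5 kcal/mol; the nearer estimate is the class's.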